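How far along its path does the saddle point of this step lie, and does the step go with the others of its class?

Let us start with what the drawing offers, the molecules of `C=C[C:2]#[N+:6][O-:4].O=C1C=CC(=O)[CH:8]=[C:7]1Cl>>C=C[C:2]1=[N:6][O:4][C@:7]2(Cl)C(=O)C=CC(=O)[C@H:8]12`. On the left stands `C=C[C:2]#[N+:6][O-:4]`. Its carbon C2 carries a vinyl group and is joined by a triple bond to N6, which bears a formal positive charge. N6 holds O4, which bears a formal negative charge. The end atoms of this three-atom chain are C2 and O4, and the one substituent on the chain is the vinyl group on C2.

Its partner is `O=C1C=CC(=O)[CH:8]=[C:7]1Cl`, a six-membered ring with two carbonyl groups opposite each other and two ring double bonds. The double bond that reacts is C8-C7. C7 carries a chlorine atom and C8 carries a hydrogen atom, and each of the two has a carbonyl carbon as its neighbour in the ring. The two ends of this double bond therefore bear different groups, while each stands next to a carbonyl group.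

The step drawn here, read from left to right, is a 1,3-dipolar cycloaddition of a nitrile oxide to an alkene.

Now the bonds, atom by atom. Two bonds form. C2-C8 forms between the carbon with the vinyl group and the carbon with the hydrogen. O4-C7 forms between the oxygen of the chain and the carbon with the chlorine. C2-N6 drops to a double bond, and C8-C7 drops to a single bond.

The result is `C=C[C:2]1=[N:6][O:4][C@:7]2(Cl)C(=O)C=CC(=O)[C@H:8]12`. The formal charges on N6 and O4 are gone from the drawing. C7 now holds the chlorine, O4, C8 and a carbonyl carbon. C8 holds its hydrogen, C2, C7 and the other carbonyl carbon. The vinyl group stays on C2, and the second ring double bond and both carbonyl groups stand as they did in the partner. The new ring shares the bond C8-C7 with the old six-membered ring. At the saddle point the reacting atoms C2, N6, O4, C7 and C8 form a ring of five atoms.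

Energies are electronic, at B3LYP-D3(BJ)/def2-SVP in the gas phase, counted from the complex of the two partners; how far a bond has come means the share made of its change in Wiberg bond order between the path's two ends. The barrier comes to 14.8 kcal/mol, the reaction energy to -24.4 kcal/mol. At the saddle point C2-C8 measures 2.10 Å (bond order 0.35) and O4-C7 measures 2.33 Å (bond order 0.20). On the mean the two forming bonds have come 28% of their way at the saddle point; the 1,461 steps of its class computed alike show a median of 26%, eight of ten between 21% and 31%: this step lies inside that span. Halved at the median of their reaction energies, -34.6 kcal/mol, these steps show a median of 24% at the saddle points of the more downhill half and of 29% in the other half: in this class the bonds have come less far at the saddle points of the more downhill steps; this step is of the less downhill half. From class to class: of the 87 classes computed alike, the third whose median reaction energies are the most downhill (-107.9 kcal/mol to -31.5 kcal/mol) has its classes' saddle points at a median of 27%, the middle third 39%, the third at the uphill end (-9.5 kcal/mol to +39.7 kcal/mol) 51%; this step's class, at -34.6 kcal/mol, is of the first third; for related steps textbooks know this direction, the more downhill the earlier the saddle point, as the Hammond postulate. Within 5 points of the median of this step's class: there lie eight of ten or more of its steps, and so much a next step of the class has to allow for; less far the more downhill that next step is. B3LYP-D3(BJ)/def2-SVP puts this step's reaction energy too high: on the same geometries ωB97M-V/def2-TZVP gives -34.8 kcal/mol. At ωB97M-V/def2-TZVP the median reaction energy for this step's class would be about -45 kcal/mol in place of -34.6 kcal/mol.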